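Two bonds have to be made in `CS(=O)(=O)[N:2]=[N+:9]=[N-:4].C/[CH:3]=[CH:6]\C=O>>CS(=O)(=O)[N:2]1[N:9]=[N:4][C@@H:6](C=O)[C@H:3]1C`: N2-C3 and N4-C6. As drawn, N2-N9 drops to a single bond and C3-C6 drops to a single bond, while N9-N4 is drawn double on both sides. No atom leaves; everything in the two starting molecules ends up in the one product.

The step drawn here, read from left to right, is a 1,3-dipolar cycloaddition of an azide to an alkene.

Let me take the partners in turn. On the left stands `CS(=O)(=O)[N:2]=[N+:9]=[N-:4]`, where N2 carries the methanesulfonyl group, N9 is the middle nitrogen with the formal plus charge, and N4 is the end nitrogen with the formal minus charge. Beside it stands `C/[CH:3]=[CH:6]\C=O`, where C3 carries the methyl group and C6 carries the aldehyde group, both drawn on the same side of C3-C6. So the sulfonyl-bearing end of the azide goes onto the carbon with the methyl group, and the other end goes onto the carbon with the aldehyde. The product `CS(=O)(=O)[N:2]1[N:9]=[N:4][C@@H:6](C=O)[C@H:3]1C` holds a ring of five atoms. Its ring runs N2, N9, N4, C6, C3, and the formal charges are gone. The methanesulfonyl group stays on N2, the methyl group on C3 and the aldehyde group on C6.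

What I want from the path is where its top lies and how high it stands. On the energies, unless something else is named, barriers are counted from the complex of the two partners and given in electronic energy, in the gas phase, at B3LYP-D3(BJ)/def2-SVP. On the bonds, the bond orders are of Wiberg's kind, in the IAO basis. Along the path the bonds change in one stage. At the transition state the reacting atoms form a ring of five atoms. The aldehyde group on C6 is s-cis there: its oxygen is on the same side of its bond to C6 as C3-C6.

Where does the transition state lie? The transition state comes at 45% of the stretch of the path in which the bonds change. How far have the bond changes come by then? Judged by how far the bond changes have come at the transition state, 38% on average (under 40% early, over 60% late), the transition state is early; the per cent of the stretch says where it lies on the way, which is another measure. What do N2-C3 and N4-C6 look like at that top? 45% into the stretch of the path in which the bonds change, the electronic energy at B3LYP-D3(BJ)/def2-SVP in the gas phase stands at 21.5 kcal/mol above the complex of the two partners; N2-C3 is 2.06 Å long (bond order 0.39), N4-C6 is 2.17 Å long (0.35).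

How high is the barrier? The computed climb is a 21.5 kcal/mol barrier at B3LYP-D3(BJ)/def2-SVP in the gas phase, in electronic energy, above the complex of the two partners. Beside it stands a 24.9 kcal/mol barrier at ωB97M-V/def2-TZVP//B3LYP-D3(BJ)/def2-SVP in the gas phase, in electronic energy, above the complex of the two partners.

Where do N2-C3 and N4-C6 stand at the close of the stretch in which the bonds change? 99% into the stretch of the path in which the bonds change, the electronic energy at B3LYP-D3(BJ)/def2-SVP in the gas phase stands at 4.5 kcal/mol below the complex of the two partners; N2-C3 is 1.54 Å long (bond order 0.90), N4-C6 is 1.55 Å long (0.93). At 99% of that stretch the path is not yet at its end: the energy there lies 7.5 kcal/mol above the minimum at the product end of the path. The calculation gives a reaction energy of -12.0 kcal/mol at B3LYP-D3(BJ)/def2-SVP in the gas phase, in electronic energy, between the minima at the two ends of the path.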